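Let me set out what the forecaster could see, and what not. It saw the two drawn structures, the list of bonds that change, the method and the medium. It saw no energy, no length, no bond order.

I start from the reactant, `C#[C:1][CH:9](C)[C:7](N)=[O:3]`. C9 carries a methyl group, the ethynyl group through C1, and the amide carbon C7. C7 carries the amino group and is double-bonded to O3. Now the product, `C#[C:1][O:3]/[C:7](N)=[CH:9]\C`. The ethynyl group sits on oxygen. What must happen? C1-O3 forms. C9-C1 breaks. C9-C7 rises to a double bond. C7-O3 drops to a single bond. No partner is drawn, no acid and no base, so the molecule does this alone. The reacting atoms C1, C9, C7 and O3 close a ring of four atoms at the saddle point. I commit to that frame and move on.

Now the forecast. The forecaster reasoned that such a tight shift should cost a great deal of energy. It thought that a strong carbon-carbon bond would be largely broken before the new carbon-oxygen bond was well formed. The forecaster argued that the ethynyl carbon could keep contact with both ends through its pi system, and it expected some help from that. The forecaster assumed that the amino group would help somewhat too. It judged that the product should be hardly more stable than the amide, if at all. From these points it guessed its barrier. For the geometry, the forecaster pictured a bridged structure that would look symmetric. Both partial bonds were expected to be long and alike in length, with the breaking bond expected to be somewhat the longer. The migrating carbon should then stand roughly midway, so the forecaster concluded that the transition state would be central.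

That is the forecast. Now the calculation, one item at a time.

I take geometry before energy. I ask where C1 stands relative to the oxygen it is moving to. The optimised saddle point has a C1-O3 distance of 1.44 Å at the transition state. For reference, the same pair ends at a C1-O3 distance of 1.30 Å at the product end of the path. On this length, the blind forecast of 1.95 Å for C1-O3 at the transition state is 0.51 Å longer than the calculated value.

Next the bond that is given up. It starts from a C9-C1 distance of 1.46 Å at the reactant end of the path. In the computed structure I find a C9-C1 distance of 1.93 Å at the transition state. The forecast of 2.05 Å for C9-C1 is 0.12 Å longer than the calculated value and counts as a hit.

Lengths are one measure. Bond orders are another, and I need a convention for them: by bond order is meant the Wiberg bond order in the IAO basis, by charge the IAO charge, at B3LYP-D3(BJ)/def2-SVP. The new link shows a C1-O3 bond order of 0.86 at the transition state, the old one a C9-C1 bond order of 0.48. Converted into progress, C1-O3 has covered 76% of the way to its product bond order, and C9-C1 has covered 54% of the way to its product bond order. As to sequence, along the path C9-C1 lags behind C1-O3. So the forecaster's guess that the carbon-carbon bond would be largely broken before the carbon-oxygen bond was well formed does not hold. The other two ring bonds stand at a C9-C7 bond order of 1.20 at the transition state and a C7-O3 bond order of 1.18. I also note a synchronicity of 0.84 at the transition state. And along the path the bonds change in one stage.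

How far has the whole change come? By the calculation, the two forming and breaking bonds have made 65% of their change in bond order on average at the transition state. Regarding the place of the saddle point on the path, the blind forecast that the transition state would be central does not hold: the transition state is late.

Energy comes now, and it needs its convention stated: barriers are counted from the minimum at the reactant end of the path; unless something else is named they are given in electronic energy, in the gas phase, at ωB97M-V/def2-TZVP//B3LYP-D3(BJ)/def2-SVP. I look at the two ends of the path, where the calculation gives a reaction energy of 46.5 kcal/mol in electronic energy between the minima at the two ends of the path at ωB97M-V/def2-TZVP//B3LYP-D3(BJ)/def2-SVP in the gas phase. At this level the product is less stable, relative to the amide, than the forecaster's guess suggested. Then the climb itself, how high is it? The shift comes out with a 93.9 kcal/mol barrier in electronic energy above the minimum at the reactant end of the path at ωB97M-V/def2-TZVP//B3LYP-D3(BJ)/def2-SVP in the gas phase. Set against that number, the blind forecast of 62.0 kcal/mol for the barrier in electronic energy above the minimum at the reactant end of the path at ωB97M-V/def2-TZVP//B3LYP-D3(BJ)/def2-SVP in the gas phase lies 31.9 kcal/mol under the calculated value.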